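How do I read this step from its structures, and what margin do I keep on a further step of the same class?

Look first at what the drawing puts on and next to the reacting atoms: `FC(F)(F)[C:4]1=[C:3](c2ccccn2)[C:2](=[O:5])[C:1](=[O:7])[O:8]1>>[O+:7]#[C-:1].FC(F)(F)[C:4](=[O:8])[C:3](c1ccccn1)=[C:2]=[O:5]`. As drawn, from left to right, this step is a loss of carbon monoxide from a furan-2,3-dione to an alpha-oxoketene.

The reactant's central ring has five members. C4 carries the trifluoromethyl group, and C3, joined to C4 by a double bond, carries a pyridine ring through the ring carbon next to the nitrogen. C2 is a carbonyl carbon with O5 on it, and C1, bonded to C2, is a second carbonyl carbon with O7 on it. O8 is the ring oxygen, bonded to both C1 and C4.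

The other side of the arrow holds two molecules. One is carbon monoxide, made of C1 and O7, drawn with a triple bond, a formal negative charge on C1 and a formal positive charge on O7. The other is the alpha-oxoketene, an open chain. In it C4 is a ketone carbon bearing O8, and C3 is joined to C4 by a single bond and to C2 by a double bond, while C2 also has a double bond to O5.

Two bonds break, O8-C1 and C1-C2, and these are the two that tie C1 into the ring. No pair of atoms that stands apart in the reactant is bonded in the products. O8-C4 rises to a double bond. C2-C3 rises to a double bond. C3-C4 drops to a single bond.

Each reaction energy is taken between the separate, relaxed molecules of the two sides; one set of geometries, optimised at B3LYP-D3(BJ)/def2-SVP, serves both levels; all energies are electronic energies in the gas phase. At B3LYP/def2-SVP this step's reaction energy is 12.0 kcal/mol; at B3LYP-D3(BJ)/def2-SVP it is 15.1 kcal/mol: a shift of +3.1 kcal/mol. Over 350 counted steps of this class, the median shift is +3.0 kcal/mol, with eight of ten between +2.6 kcal/mol and +3.2 kcal/mol; this step is among those counted and lies inside that span. Given a further step of the class, its reaction energy at B3LYP/def2-SVP plus 3.0 kcal/mol stands for the one at B3LYP-D3(BJ)/def2-SVP; 0.4 kcal/mol is the margin, that span's farthest reach from its median; the margin tells how well the one level can stand in for the other in this class, not how accurate either is. This step by the rule: 12.0 kcal/mol plus 3.0 kcal/mol comes to 15.0 kcal/mol, where B3LYP-D3(BJ)/def2-SVP gives 15.1 kcal/mol, 0.1 kcal/mol away, inside the margin. With the geometries unchanged, a better level, ωB97M-V/def2-TZVP, gives this step a reaction energy of +7.2 kcal/mol.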